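`C[C:3](C)=[N:9]/[C:6](C)=[N:1]/N`

Which bonds have to be made and broken, and between which of the atoms C3, N9, C6 and N1, in `C[C:3](C)=[N:9]/[C:6](C)=[N:1]/N>>C[C:3]1(C)[N:9]=[C:6](C)[N:1]1N`?

What is called its class here: steps of two public data sets, computed anew, whose bonds form, break and change in order between the same elements and in the same pattern as this one's.

One bond forms: C3-N1. C3-N9 drops to a single bond, C6-N9 rises to a double bond, and C6-N1 drops to a single bond.

What is the reactant? It is an open, neutral molecule with a backbone that runs from C3 through N9 and C6 to N1. C3-N9 and C6-N1 are drawn as double bonds, and the single bond C6-N9 joins them. The new bond links the two ends of this chain, C3 and N1.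

What sits at the reacting atoms? C3 bears two methyl groups and has N9 as its third neighbour. C6 bears one methyl group beside its two backbone nitrogens, N9 and N1. N9 bears nothing beyond C3 and C6. N1 bears an amino group and has C6 as its second neighbour. Neither carbon holds a hydrogen.

What is new in the product? It holds a ring of four atoms, closed by C3-N1, with C6-N9 as the one double bond of the ring. C3 now has four neighbours, its two methyl groups and two ring nitrogens. N1 now has three, two ring carbons and the amino group.

Does anything else change? One molecule gives one molecule of the same composition. Neither structure carries a formal charge, and every hydrogen stays on the atom that holds it in the reactant.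

On geometries from B3LYP-D3(BJ)/def2-SVP throughout: electronic energies in the gas phase, with barriers from the minimum at the reactant end of the path.

At B3LYP/def2-SVP this step's barrier is 30.6 kcal/mol, at B3LYP-D3(BJ)/def2-SVP 30.2 kcal/mol: a move by -0.4 kcal/mol.

Eight of ten of the 33 steps of its class computed alike show a move between -0.5 kcal/mol and +0.1 kcal/mol, with a median of -0.2 kcal/mol: this step lies inside that span.

The class's median move, -0.2 kcal/mol, is small: what counts on a next step of this class computed alike is the allowance: the barrier at B3LYP/def2-SVP with the median added came within 0.3 kcal/mol of the barrier at B3LYP-D3(BJ)/def2-SVP in eight of ten or more of these steps.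

For this step the sum is 30.4 kcal/mol and the barrier at B3LYP-D3(BJ)/def2-SVP 30.2 kcal/mol: 0.2 kcal/mol apart, within the allowance; with nothing added the two barriers lie 0.4 kcal/mol apart; this step is one of the 33 steps counted.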